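`CC[C:4]#[N+:7][N-:9]C.OC[C:6]#[CH:3]>>CC[c:4]1[n:7][n:9](C)[c:6](CO)[cH:3]1`

`CC[C:4]#[N+:7][N-:9]C.CS[C:6]#[CH:3]>>CC[c:4]1[n:7][n:9](C)[c:6](SC)[cH:3]1`

One class holds both reactions shown: taken from left to right as drawn, either one is a 1,3-dipolar cycloaddition of a nitrile imine to an alkyne.

The same nitrile imine, `CC[C:4]#[N+:7][N-:9]C`, stands on the left-hand side of both reactions: C4 carries an ethyl group and is triple-bonded to N7, which bears the positive formal charge, and N7 is bonded to N9, which bears the negative formal charge and a methyl group. Its partner on that side is a terminal alkyne with a triple bond between C6 and C3, `[CH:3]#[C:6]CO` in the hydroxymethyl member and `[CH:3]#[C:6]SC` in the methylthio member. The right-hand side of each reaction is a single molecule, `CC[c:4]1[cH:3][c:6](CO)[n:9](C)[n:7]1` in the hydroxymethyl member and `CC[c:4]1[cH:3][c:6](SC)[n:9](C)[n:7]1` in the methylthio member, with a five-membered ring of C4, N7, N9, C6 and C3. Two bonds are new on the right-hand side: C4-C3 and N9-C6. C4-N7 and C3-C6 are triple bonds on the left-hand side and ring bonds on the right-hand side, and the two formal charges are absent from the ring. The one changed group stands on C6, an atom whose bonds change, on both sides of each reaction: a hydroxymethyl group, attached through its carbon, in the hydroxymethyl member, and a methylthio group, attached through its sulfur, in the methylthio member.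

Two reaction energies within 1.0 kcal/mol of each other are too close to call; otherwise the more negative one is named as the lower; the same structures, those optimised in the gas phase, are used in both media; only the medium changes; the reaction energies stay electronic and at B3LYP-D3(BJ)/def2-SVP; either member's reaction energy is a difference between the separate, relaxed molecules of the two sides: right-hand side less left-hand side. In the gas phase, -114.9 kcal/mol is computed as the reaction energy of the hydroxymethyl member, -111.6 kcal/mol as that of the methylthio member; the two differ by 3.3 kcal/mol, with the hydroxymethyl member the lower. Taken in a conductor-like polarizable continuum model of acetonitrile, the reaction energy is -112.1 kcal/mol in the hydroxymethyl member's case and -109.4 kcal/mol in the methylthio member's; the hydroxymethyl member's reaction energy is the lower of the two, by 2.7 kcal/mol. Run the methylthio member's reaction forwards and the hydroxymethyl member's backwards, on paper: the energy of that exchange is the methylthio member's reaction energy less the hydroxymethyl member's. As the medium changes, the hydroxymethyl member's reaction energy shifts by +2.8 kcal/mol, the methylthio member's by +2.2 kcal/mol; the difference between the two changes by 0.6 kcal/mol, from +3.3 kcal/mol to +2.7 kcal/mol. In this class, where 190 pairs of 199 reactions are counted, one reaction energy shifts by 1.4 kcal/mol and a pair's difference by 0.6 kcal/mol (median sizes); in eight pairs out of ten the difference changes by 1.3 kcal/mol at most; a lower member is named in the gas phase in 136 pairs; in the conductor-like model of acetonitrile that member stays lower in 119, gives way in none, and the call is too close in 17; this pair was itself counted for the class. Looking ahead to the next pair of this class, take the difference in the conductor-like model of acetonitrile to be its value in the gas phase: within 1.3 kcal/mol of that value eight times out of ten; the lower member stays the lower in 119 of 136 pairs that can be ranked; one reaction energy alone shifts by 1.4 kcal/mol in the median, at least double the 0.6 kcal/mol of a difference; the counts compare one setting with the other and give no verdict on the continuum model. The rule, applied to this pair, misses by 0.6 kcal/mol, within the 1.3 kcal/mol allowed; in the gas phase as in the conductor-like model of acetonitrile, the lower reaction energy belongs to the hydroxymethyl member.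

How often such an estimate holds was counted on some computed cases of the class; for further cases it may hold less often.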